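`C[C:6](=[O:3])[C:5](CC#N)=[C:9]=[O:7].C[C:8](C(F)(F)F)=[O:1]`

Which bonds are made and which are broken at O3, C8, C9 and O1 in `C[C:6](=[O:3])[C:5](CC#N)=[C:9]=[O:7].C[C:8](C(F)(F)F)=[O:1]>>C[C:6]1=[C:5](CC#N)[C:9](=[O:7])[O:1][C@@:8](C)(C(F)(F)F)[O:3]1`?

As drawn, from left to right, this step is a [4+2] cycloaddition of an alpha-oxoketene with a carbonyl compound to a 1,3-dioxin-4-one.

What are the two molecules on the left? One is a ketene: C9 is double-bonded to O7 and to C5. C5 carries a cyanomethyl group and, through a single bond, the acetyl carbon C6, whose oxygen is O3 and whose other substituent is a methyl group. The other is a ketone: its carbonyl carbon C8 is double-bonded to O1 and bears a methyl group and a trifluoromethyl group.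

What stands on the right? One molecule, with a six-membered ring of C6, C5, C9, O1, C8 and O3.

Which bonds are new? Two bonds form. O3-C8 joins the acetyl oxygen to the ketone carbon, and C9-O1 joins the ketene carbon to the ketone oxygen.

Which bonds are gone? No pair of bonded atoms comes apart; the drawn change among the old bonds is one of order. O3-C6 drops to a single bond, C8-O1 drops to a single bond and C5-C9 drops to a single bond, while C6-C5 rises to a double bond.

What sits at the reacting atoms on the product side? C8 carries O1, O3, a methyl group and a trifluoromethyl group, four different substituents, and it is drawn with one fixed configuration. C9 is a carbonyl carbon, with O7 as its carbonyl oxygen, bonded to C5 and O1. On the ring's carbon-carbon double bond, C5 bears the cyanomethyl group and C6 a methyl group.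

Both levels are run on one set of geometries, from B3LYP-D3(BJ)/def2-SVP; all energies are electronic energies in the gas phase; by reaction energy is meant the difference between the separate, relaxed molecules of the two sides. This step's reaction energy is -34.8 kcal/mol at M06-2X/def2-TZVP and -33.3 kcal/mol at ωB97M-V/def2-TZVP: the reaction energy shifts by +1.5 kcal/mol. Within the class, over 473 counted steps, the median shift is +1.9 kcal/mol, with eight of ten between +1.2 kcal/mol and +2.5 kcal/mol; among those counted, this step lies inside that span. On a further step of the class, its reaction energy at M06-2X/def2-TZVP plus 1.9 kcal/mol stands for the one at ωB97M-V/def2-TZVP, usually to within 0.7 kcal/mol, that span's farthest reach from its median; the margin tells how well the one level can stand in for the other in this class, not how accurate either is. On this step: -34.8 kcal/mol plus 1.9 kcal/mol gives -32.9 kcal/mol; the value computed at ωB97M-V/def2-TZVP is -33.3 kcal/mol, a gap of 0.4 kcal/mol, inside the margin.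

How often such an estimate holds was counted on some computed cases of the class; for further cases it may hold less often.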